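`C/[N+:2]([CH2-:1])=[CH:8]/c1ccc([N+](=O)[O-])cc1.C[C:5]#[CH:4]`

All four members start from the same reactant, `[CH2-:1]/[N+:2](C)=[CH:8]\c1ccc([N+](=O)[O-])cc1`. Its methylene end C1 is bonded to N2, which also carries a methyl group, and N2 is joined by a double bond to C8, which bears the para-nitrophenyl ring. The partner is a terminal alkyne with hydrogen on C4 and the varied group on C5. In the methyl member this partner is `C#CC`, and the whole reaction is drawn as `C/[N+:2]([CH2-:1])=[CH:8]/c1ccc([N+](=O)[O-])cc1.C[C:5]#[CH:4]>>C[N:2]1[CH2:1][C:5](C)=[CH:4][C@H:8]1c1ccc([N+](=O)[O-])cc1`. Two bonds form, C8-C4 and C1-C5, the triple bond C4-C5 ends as a double bond, and the double bond N2-C8 ends as a single bond. The product `CC1=C[C@@H](c2ccc([N+](=O)[O-])cc2)N(C)C1` is a five-membered ring holding one nitrogen.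

The members differ only in the group on C5, the alkyne carbon that meets the methylene end. A carbon is attached there in the methyl member and in the trifluoromethyl member, whose partner is `C#CC(F)(F)F`. A halogen is attached there in the bromo member, with `C#CBr`, and in the chloro member, with `C#CCl`.

From the structures one would expect electron density to flow from the ylide into the alkyne. The forecaster reasoned that the barrier would fall as the group on C5 made the triple bond a better acceptor. The forecaster expected that the trifluoromethyl group would be the strongest acceptor and that its member would have the lowest barrier. The forecaster judged that the two halogens would come next and that their lone pairs would push back somewhat against their inductive pull. The forecaster argued that the larger, more polarizable bromine would accommodate the shifting charge better and that the bromo member would lie below the chloro member. The forecaster thought that the methyl group would raise the alkyne's empty orbital and that its member would have the highest barrier of the four.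

The barriers come next. What follows is electronic energy at ωB97M-V/def2-TZVP on geometries from B3LYP-D3(BJ)/def2-SVP in the gas phase, with each barrier counted from the separated molecules, wherever nothing else is named. The blind forecast that the barriers would rise in the order the trifluoromethyl member, the bromo member, the chloro member and the methyl member holds as far as the calculation tells them apart: in rising order of the barrier in electronic energy above the separated molecules at ωB97M-V/def2-TZVP//B3LYP-D3(BJ)/def2-SVP in the gas phase: the trifluoromethyl member, -3.4 kcal/mol; the bromo member, 1.5 kcal/mol, and the chloro member, 2.3 kcal/mol, about the same; the methyl member, 4.4 kcal/mol. The calculation finds a range of 7.8 kcal/mol between the lowest and the highest value of the barrier in electronic energy above the separated molecules at ωB97M-V/def2-TZVP//B3LYP-D3(BJ)/def2-SVP in the gas phase in the series.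

One quantity to set beside the barriers is the reaction energy: in rising order of the reaction energy in electronic energy between the separate, relaxed molecules of the two sides at ωB97M-V/def2-TZVP//B3LYP-D3(BJ)/def2-SVP in the gas phase: the trifluoromethyl member, -90.8 kcal/mol, and the chloro member, -90.7 kcal/mol, and the bromo member, -90.2 kcal/mol, about the same; the methyl member, -82.5 kcal/mol.

The transition states come next, and for them charges are IAO charges and bond orders are Wiberg bond orders in the IAO basis, at B3LYP-D3(BJ)/def2-SVP. The transition state is early in all four members. Among the members with carbon on C5, on average the two forming bonds stand at 23% of their change in bond order at the transition state of the methyl member, and on average the two forming bonds stand at 17% of their change in bond order at the transition state of the trifluoromethyl member. Among the halogen members, on average the two forming bonds stand at 18% of their change in bond order at the transition state of the bromo member, and on average the two forming bonds stand at 20% of their change in bond order at the transition state of the chloro member.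

How evenly do the two bonds change? At the transition state of the methyl member, C1-C5 and C8-C4 are about equally far along, with a synchronicity of 0.91 at the transition state of the methyl member. At the transition state of the trifluoromethyl member, C1-C5 and C8-C4 are about equally far along, with a synchronicity of 0.95 at the transition state of the trifluoromethyl member. The halogen members have a synchronicity of 0.86 at the transition state of the bromo member and a synchronicity of 0.86 at the transition state of the chloro member.

How long is the forming bond to the aryl-bearing carbon? In rising order of the length of C8-C4 at the transition state: the methyl member, 2.46 Å; the trifluoromethyl member, 2.55 Å; the bromo member, 2.60 Å, and the chloro member, 2.60 Å, about the same. Does the C8-C4 distance go along with the barrier here?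

Among the four members, in three of the five pairs that differ in both, the lower barrier in electronic energy above the separated molecules at ωB97M-V/def2-TZVP//B3LYP-D3(BJ)/def2-SVP in the gas phase goes with the longer C8-C4 distance at the transition state, in the other two with the shorter: the two do not go one way together.

Next come the charges on the two alkyne carbons. At the atom that bears the varied group, in rising order of the charge on C5 at the transition state: the bromo member, -0.20 e; the chloro member, -0.14 e, and the trifluoromethyl member, -0.13 e, about the same; the methyl member, -0.05 e. At its neighbour, in rising order of the charge on C4 at the transition state: the chloro member, -0.26 e, and the methyl member, -0.25 e, and the bromo member, -0.24 e, about the same; the trifluoromethyl member, -0.18 e.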